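`CN(c1nc(N)c2ccccc2n1)[CH2:3][C@@H:4]1[CH2:7][CH2:1][C@@H:6]([CH2:2]NS(=O)(=O)c2cccc3ccccc23)[CH2:5][CH2:8]1`

I start at the far end, at the fused pair of aromatic rings with the amino group on them. I step to the ring carbon flanked by the ring nitrogens. A nitrogen hangs there, and it carries a methyl. From that nitrogen I reach C3, a methylene. C3 leads me to C4, and now I stand on the saturated ring C4-C8-C5-C6-C1-C7. I walk around it. C4 and C6 face each other across the ring, with C7 and C1 along one side and C8 and C5 along the other. C6 carries C2, a methylene. From C2 the chain runs through a nitrogen to a sulfonyl group and then to a naphthalene. No other ring atom carries a group. That saturated ring is my moving part. What happens here is a cyclohexane ring moving out of its chair. The chair is the one in which C3 on C4 is equatorial and C2 on C6 is equatorial. A chair stands at the start and a twist-boat at the end. I need a source for the geometries. The neural network potential OrbMol v2 gave energies and geometries. I set down a blind forecast before I open any energies.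

The forecaster saw the substituents on C4 and C6 sitting across the ring from each other, both equatorial, and judged that this comfortable chair had no strain to release, so the full cost of leaving it would be paid. No other ring atom carried a substituent and neither substituted carbon was quaternary, so plain cyclohexane, with its crest of eclipsing torsions, became the baseline. In the twist-boat, the forecaster reasoned, C3 and C2 could both sit isoclinal and avoid any large axial penalty. At the crest a substituted carbon might lie in the flattened region, where its methylene arm would add slight eclipsing with neighbouring ring hydrogens. The aminoquinazoline and the naphthalene sulfonamide looked remote and flexible, likely to follow the ring passively. A folded twist-boat might gain a little dispersion or a hydrogen bond from the sulfonamide hydrogen, but the distance across the ring was large and such a contact was probably already available in the chair. The forecaster settled on near-cancellation, with values near those of the parent ring.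

Now I open the calculation. Counting starts at the starting form, in gas-phase electronic energy, unless noted. The climb out of the chair costs an 11.4 kcal/mol barrier in electronic energy. The barrier is that of a single starting conformer. The guess for the barrier in electronic energy, 10.9 kcal/mol, ended up 0.5 kcal/mol too low. I turn to the end of the step. The step ends 5.7 kcal/mol above its start in electronic energy. The forecast of 6.0 kcal/mol for end minus start in electronic energy ended up 0.3 kcal/mol too high. The potential was fitted to ωB97M-V with def2-TZVPD. I add the thermal terms and get a free energy barrier of 11.5 kcal/mol at 298 K (low modes after Grimme). In free energy at 298 K, the end minus the start is 6.2 kcal/mol. I also note a barrier of 5.7 kcal/mol in electronic energy for the way back. Next I look at the ring atoms themselves, from C4 around to C7. At the saddle point the total pucker of the ring comes to 0.58 Å; it is 0.57 Å in the chair and 0.79 Å in the twist-boat. I stop my walk at this step. The opposite chair lies beyond this step and was left out.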